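`O=[c:5]1[o:1][c:8](-c2ccco2)[n:9][s:7]1`

A furan ring, joined through the carbon next to its oxygen, sits on C8 of `O=[c:5]1[o:1][c:8](-c2ccco2)[n:9][s:7]1`, and it is the only substituent on the five-membered ring besides a carbonyl oxygen. That oxygen stands on C5. Going round the ring, the atoms run O1, C5, S7, N9, C8 and back to O1. C5 therefore lies between the ring oxygen O1 and the sulfur S7, while C8 lies between O1 and the nitrogen N9, and N9 is bonded to S7. The reaction splits this ring into two molecules, carbon dioxide, `O=[C:5]=[O:1]`, and `[S-:7][N+:9]#[C:8]c1ccco1`. The ring atoms divide into two groups: O1 and C5 on one side, C8, N9 and S7 on the other. Comparing the two ends of the reaction, two ring bonds must break, C8-O1 and S7-C5. No bond forms in this step. The carbonyl oxygen stays on C5, O1 goes with it, and C5-O1 rises to a double bond. The second product keeps the furan ring on C8 and ends in an open chain of C8, N9 and S7, drawn with a triple bond between C8 and N9, a positive formal charge on N9 and a negative one on S7.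

Three questions stand open. How high is the barrier to this fragmentation? Where along the path does the transition state lie? And do the two breaking bonds change together or one after the other?

Following the bonds calls for a measure of each, and the bond orders are of Wiberg's kind, in the IAO basis. As for the energies, unless something else is named, an energy here is an electronic energy at B3LYP-D3(BJ)/def2-SVP in the gas phase, and a barrier is counted from the minimum at the reactant end of the path. The walk starts in the ring itself: at 1% of the stretch of the path in which the bonds change the electronic energy at B3LYP-D3(BJ)/def2-SVP in the gas phase is 5.2 kcal/mol above the minimum at the reactant end of the path, with C8-O1 at 1.44 Å (bond order 0.96), S7-C5 at 1.86 Å (0.97).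

The next thing to look at is where each of the two ring bonds passes the midpoint of its own change. Along the path, C8-O1 reaches half of its change at 34% of the stretch of the path in which the bonds change, and S7-C5 reaches half of its change at 49% of that stretch.

The summit comes next. In the calculation, the transition state lies at 50% of that stretch. The path's own summit stands at a barrier of 35.1 kcal/mol in electronic energy above the minimum at the reactant end of the path at B3LYP-D3(BJ)/def2-SVP in the gas phase. The same summit carries a barrier of 43.3 kcal/mol in electronic energy above the minimum at the reactant end of the path at ωB97M-V/def2-TZVP//B3LYP-D3(BJ)/def2-SVP in the gas phase.

Where does this place the saddle point among the bond changes? Judged by how far the bond changes have come, the transition state is late, and at the transition state, S7-C5 is less advanced than C8-O1. Over the whole route, the path runs in one stage.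

The final look goes to the same two ring bonds at the product end of the stretch: at 98% of the stretch of the path in which the bonds change the electronic energy at B3LYP-D3(BJ)/def2-SVP in the gas phase is 19.2 kcal/mol above the minimum at the reactant end of the path, with C8-O1 at 2.46 Å (bond order 0.02), S7-C5 at 2.69 Å (0.11).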